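Let us begin with what the forecaster has on the board: the two structures, the bonds that change, the level, the medium and the question. Every computed number stays hidden from it, so it has to work from the drawing alone, and for the moment we stand in the same place. We write the step across the top of the board: `CC[N-:1]/[N+:7](C)=[N:6]/C.CC(=O)[C:2]#[CH:9]>>CC[N:1]1[N:7](C)[N:6](C)[CH:9]=[C:2]1C(C)=O`. The step drawn here, read from left to right, is a 1,3-dipolar cycloaddition of an azimine to an alkyne. Partner A is `CC[N-:1]/[N+:7](C)=[N:6]/C`, which bears N1, N6 and N7, and partner B is `[CH:9]#[C:2]C(C)=O`, which bears C2 and C9.

We read the drawing slowly. N1 carries the ethyl group and the formal negative charge. N7 sits in the middle of the three nitrogens with a methyl group and the formal positive charge, and N6 carries the other methyl group. On the other partner, C2 bears the acetyl group, while C9 is the terminal alkyne carbon with its hydrogen. N6-C9 forms, N1-C2 forms, and a ring of five atoms closes through N1, N7, N6, C9 and C2.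

The forecaster reasoned that the dipole, which it mistakenly called anionic although it is neutral overall, should be a strong donor and the alkyne with its ketone group a good acceptor. It thought that this pairing should keep the electronic hurdle low. It reasoned that the cost of bringing two molecules together should then add to that hurdle in free energy. From these two terms the forecaster inferred a figure for the barrier.

The forecaster expected the two new bonds to develop unevenly. It judged C9 to be the most electrophilic carbon of the alkyne and open at its terminal position. It thought that N1 should have the harder approach to C2, next to the acetyl group. So it expected N6-C9 to be the shorter of the two at the transition state and N1-C2 to be the longer one. The forecaster reasoned that two new sigma bonds should make the step strongly exothermic. It concluded that the transition state should lie early, with both bonds still long.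

Now we turn to the calculation and start with the geometry. The saddle point carries a single imaginary frequency of 331i cm-1. At the terminal carbon the optimised structure has N6-C9 measuring 1.77 Å at the transition state. The forecast of 2.15 Å for N6-C9 was 0.38 Å too long. At the carbon with the acetyl group we find N1-C2 measuring 2.76 Å. The forecast of 2.40 Å for N1-C2 was 0.36 Å too short. Over in the finished ring we write down N6-C9 measuring 1.38 Å at the product end of the path and N1-C2 measuring 1.44 Å.

Next comes the height of this saddle point. Energies are given in free energy (low modes after Grimme, 1 atm) at ωB97M-V/def2-TZVP//B3LYP-D3(BJ)/def2-SVP in the gas phase, unless something else is named, and a barrier is counted from the separated molecules. We put the electronic terms on the board, where the 10.6 kcal/mol of electronic energy to distort partner A, the 13.3 kcal/mol of electronic energy to distort partner B and the electronic interaction energy of -18.0 kcal/mol between them add up to the barrier of 5.9 kcal/mol in electronic energy above the separated molecules at B3LYP-D3(BJ)/def2-SVP in the gas phase. Between the two ends of the step stands a reaction energy in free energy (low modes after Grimme, 1 atm) between the separate, relaxed molecules of the two sides at ωB97M-V/def2-TZVP//B3LYP-D3(BJ)/def2-SVP in the gas phase that comes to -41.7 kcal/mol. For the saddle point itself we arrive at a barrier in free energy (low modes after Grimme, 1 atm) above the separated molecules at ωB97M-V/def2-TZVP//B3LYP-D3(BJ)/def2-SVP in the gas phase that comes to 27.7 kcal/mol. The blind forecast of 19.0 kcal/mol for the barrier in free energy (low modes after Grimme, 1 atm) above the separated molecules at ωB97M-V/def2-TZVP//B3LYP-D3(BJ)/def2-SVP in the gas phase was 8.7 kcal/mol too low.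

That leaves the electrons and the bonds, and we need one more convention on the board. By bond order is meant the Wiberg bond order in the IAO basis, by charge the IAO charge, at B3LYP-D3(BJ)/def2-SVP. For the frontier orbitals of the pair, the gap from the HOMO of partner A to the LUMO of partner B at B3LYP-D3(BJ)/def2-SVP, 3.8 eV, is smaller than the gap from the HOMO of partner B to the LUMO of partner A at B3LYP-D3(BJ)/def2-SVP, 6.8 eV. As for the charge, partner A has given up 0.31 e of charge at the transition state, and partner B has taken up 0.31 e of charge at the transition state.

The two new bonds show a bond order of 0.56 for N6-C9 at the transition state and a bond order of 0.14 for N1-C2. Inside the partners we note a bond order of 2.29 for C9-C2, a bond order of 1.19 for N6-N7 and a bond order of 1.47 for N1-N7. How far have the new bonds come? N6-C9 has covered 47% of the way to its product bond order, and N1-C2 has covered 14% of the way to its product bond order. On average the two forming bonds stand at 30% of their change in bond order. The saddle point has a synchronicity of 0.45 at the transition state. Of the stretching of the two forming bonds in the imaginary mode, N6-C9 makes up 96%. Along the path the bonds change in one stage. The blind forecast that the transition state would be early holds: this is an early transition state.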